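What could the forecaster see? The structures and the bonds that change. It saw no number of the calculation. I write the step down: `n1c(C)nc(NC2CCCC2)c([c:1]1[Cl:7])-c1ccc(cc1)OC.C[NH:2]C>>c1(OC)ccc(cc1)-c1[c:1]([NH+:2](C)C)nc(C)nc1NC1CCCC1.[Cl-:7]`. The change drawn is an attack of a neutral amine on a chlorine-bearing heteroaryl carbon. I read the drawing. C1 is a ring carbon and carries Cl7. N2 is the nitrogen of the dimethylamine and bears one hydrogen. C1-N2 forms and C1-Cl7 breaks. The product side holds an ammonium ion and a chloride ion. That much is settled, so I go on to the forecaster's reasoning.

The forecaster reasoned that nothing but the ion pair would stabilise the charge separation in the gas phase. It concluded that the step should be costly. The forecaster thought the two ring nitrogens could hold the negative charge. It judged the ring poorly activated for a pyrimidine. The forecaster argued that the amino group and the methyl group would feed density into the ring. It expected the methoxyphenyl ring beside C1 to hinder a branched amine. The main help should come from a weak contact between the hydrogen on N2 and the departing chlorine. In the forecaster's view that contact would lower the barrier noticeably. The forecaster expected a late transition state because charge would have to separate before any reward came. It expected C1-Cl7 to stretch well beyond its normal length. It expected C1-N2 to be largely formed but long.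

Now I turn to the calculation. The origin of both geometries and energies is OrbMol v2, a neural network potential. The scale is gas-phase free energy (1 atm, 298 K, low modes after Grimme), from the two partners' complex.

The height comes first. The calculation gives a barrier that comes to 27.4 kcal/mol. The blind forecast of 36.0 kcal/mol for the barrier came out 8.6 kcal/mol too high. One conformer and arrangement of the partners was followed, and a lower one may exist.

I also want the energy of the whole step. Here I have a -9.8 kcal/mol reaction energy from start to end of the path, where the products remain together as an ion pair.

Next I look at the bonds. Bond orders (Wiberg) and charges come from GFN2-xTB. The saddle point carries a C1-N2 bond order of 0.53 in the transition state and a C1-Cl7 bond order of 0.77. I check the two partners. The substrate has taken up electron density at the transition state, and the dimethylamine has given up electron density at the saddle point.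

Now the lengths, the new bond taken up now. In the product I read C1-N2 at 1.47 Å at the path's end. The optimised structure of the saddle point has C1-N2 of length 1.76 Å in the transition structure. The forecast of 1.75 Å for C1-N2 turned out 0.01 Å too short.

One bond remains. The reactant has C1-Cl7 of length 1.74 Å in the path's first minimum. The saddle point shows C1-Cl7 at 1.90 Å in the transition structure. The guess of 2.30 Å for C1-Cl7 ended up 0.40 Å too long. The potential imitates ωB97M-V in def2-TZVPD. A fit to DFT on steps of this kind lowered the energy of the saddle point by three tenths of a kcal/mol.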